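`CO[C@@H:5]1[CH:9]=[C:6](Cc2ccccc2)[C:1]1=O>>CO/[CH:5]=[CH:9]\[C:6](Cc1ccccc1)=[C:1]=O`

`CO[C@H:5]1[CH:9]=[C:6](C=O)[C:1]1=O>>CO/[CH:5]=[CH:9]\[C:6](C=O)=[C:1]=O`

The two reactions drawn here belong to one class: read from left to right, each is an electrocyclic ring opening of a cyclobutenone to a vinylketene.

Same in both: the benzyl member and the formyl member each start from a four-membered carbon ring holding a ketone carbonyl, one ring double bond, and a methoxy group on the ring's saturated carbon. In the labels, C1 is the carbonyl carbon, C5 carries the methoxy group and one hydrogen, C9 carries one hydrogen, and C6 is the other alkene carbon, double-bonded to C9 and singly bonded to C1. The ring opens at C1-C5: that bond breaks, and no new bond between separate atoms forms. C1-C6 rises to a double bond, C9-C5 rises to a double bond, and C6-C9 drops to a single bond. The carbonyl oxygen stays on C1. What differs is the group on C6: a benzyl group, a methylene carrying a phenyl ring, in the benzyl member; a formyl group, an aldehyde carbon with its oxygen and hydrogen, in the formyl member. C6 is no end of the breaking bond. It is the direct neighbour of C1, and the bonds C1-C6 and C6-C9 both meet on it. The products are open-chain vinylketenes: C1 is the ketene carbon, C6 still carries its group, and the methoxy group is on C5 at the end of the new alkene, drawn cis to C6 across C5-C9.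

No structure is optimised anew for either level: the geometries are those of B3LYP-D3(BJ)/def2-SVP; electronic energy and the gas phase apply to every barrier here; a gap is called only where it is larger than 1.0 kcal/mol; the zero of both barriers is the reactant at its lowest located minimum.

The benzyl member's barrier stands at 35.9 kcal/mol and the formyl member's at 29.0 kcal/mol at B3LYP/def2-SVP, a gap of 6.9 kcal/mol with the formyl member as the lower.

The barriers at B3LYP-D3(BJ)/def2-SVP are 32.6 kcal/mol for the benzyl member and 28.5 kcal/mol for the formyl member; the gap is 4.1 kcal/mol, and the lower barrier is the formyl member's.

With the change of level the benzyl member's barrier moves by -3.3 kcal/mol and the formyl member's by -0.5 kcal/mol; the gap, the formyl member's barrier less the benzyl member's, goes from -6.9 kcal/mol to -4.1 kcal/mol: a move of 2.8 kcal/mol.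

With 350 pairs of 307 reactions of this class counted, the same change of level moves a barrier by 0.6 kcal/mol in the median and a pair's gap by 0.3 kcal/mol, sizes without sign; eight of ten gaps move by 0.7 kcal/mol or less; 221 of the pairs have a gap that is called at B3LYP/def2-SVP: at B3LYP-D3(BJ)/def2-SVP the order is kept in 211 of these, turned round in none and too close to call in 10; the count takes in this pair too.

Where a further pair of the class comes in, carry the gap over from B3LYP/def2-SVP to B3LYP-D3(BJ)/def2-SVP unchanged and allow 0.7 kcal/mol, which covers eight cases of ten; a barrier by itself moves by 0.6 kcal/mol in the median, at least twice as far as a gap (0.3 kcal/mol); what is counted is what the change of level does to a pair's gap, not the error of either level.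

The gap of this pair moves by 2.8 kcal/mol, which lies beyond the 0.7 kcal/mol that covers eight cases of ten; the formyl member has the lower barrier at B3LYP/def2-SVP and at B3LYP-D3(BJ)/def2-SVP alike: the order holds.

How often such an estimate holds was counted on some computed cases of the class; for further cases it may hold less often.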